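`c1c2ncoc2c(cc1)C[CH2:1][CH2:7][C:5](=[O:2])[N:4]1[C@H:6](CN(c2ncc(cc2C)F)C[CH2:3]1)C`

I begin with what flanks the amide bond. N4 carries C3, a ring methylene, and C6, a ring methine bearing a methyl group, while C5 carries O2 and the methylene C7. Here is the whole molecule: `c1c2ncoc2c(cc1)C[CH2:1][CH2:7][C:5](=[O:2])[N:4]1[C@H:6](CN(c2ncc(cc2C)F)C[CH2:3]1)C`

Both C3 and C6 belong to a piperazine ring. Its far nitrogen holds a pyridine with a methyl group and a fluorine. From C5 the chain runs through C7-C1 and on through a further methylene to a benzoxazole.

The motion is a rotation around the carbon-nitrogen bond of a tertiary amide.

I hold the piperazine ring still in my head and let the carbonyl swing about C5-N4. The ring is lopsided about N4: C3 bears hydrogens alone, while C6 bears a methyl group and has a fixed configuration. No bond forms or breaks, and the ends differ in shape alone.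

Behind energies and geometries stands a neural network potential named OrbMol v2.

The drawing leaves several things open. Which ring carbon faces O2 at each end? Which way does the carbonyl swing? Does the hinge bond stretch on the way up? What does N4 do? Does the long chain stay put? What does the climb cost?

I take the ring carbons first. C6 and C3 trade places: C6 is on the side of O2 at the outset, C3 at the finish. The torsion O2-C5-N4-C3 passes from about 150° through 63° at the top to about -5°. At the outset the torsion angle O2-C5-N4-C6 is about 10°, at the top -64°, at the finish about -155°. At the top both groups on N4 lean toward O2, one on each face of the carbonyl plane.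

Now I look at the hinge. At the top C5-N4 reads 1.44 Å; it is 1.37 Å at the outset and 1.37 Å at the finish.

Next comes the geometry at N4. The total of the bond angles around N4 goes from 351° at the outset to about 335° at the top and to 354° at the finish.

Then I follow the carbonyl carbon outward, toward the benzoxazole. The group joined through C5-C7 turns as well. The torsion angle N4-C5-C7-C1 is about -165° at the outset, 180° at the top and about -105° at the finish. C5-C7 goes from 1.52 Å through 1.50 Å at the top to 1.51 Å.

The potential imitates ωB97M-V/def2-TZVPD.

With the shapes settled, I turn to the energies.

The zero is the first minimum, with gas-phase electronic energy.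

The climb takes a 12.0 kcal/mol barrier.

The barrier is that of a single initial conformer.

The second minimum sits 1.6 kcal/mol above the first. I also write down 10.4 kcal/mol for the reverse step.

Only one of the two ways over the top was followed.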